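In `C1CC1[C:9]#[N+:5][O-:4].CC[C:8]#[C:3]C>>CC[c:8]1[c:9](C2CC2)[n:5][o:4][c:3]1C`, the cyclopropyl group sits on C9, the carbon bonded to N5, with O4 bonded to N5 in turn; on the other partner, an ethyl group sits on C8 and a methyl group on C3. The step drawn here, read from left to right, is a 1,3-dipolar cycloaddition of a nitrile oxide to an alkyne. Two bonds form, C9-C8 and O4-C3. At the transition state the reacting atoms form a ring of five atoms.

What can be said before any calculation concerns two quantities, the height of the barrier and the energy of the whole step. The forecaster reasoned that alkyl groups on both alkyne carbons should raise the barrier relative to a terminal alkyne. It thought that neither partner had a strongly polarizing substituent. The forecaster judged that the cyclopropyl group on C9 should slightly stabilize the dipole. For the whole step, the forecaster reasoned that the reaction should be strongly exothermic, since it would lose the high-energy dipole and gain an aromatic ring.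

Here the level is ωB97M-V/def2-TZVP//B3LYP-D3(BJ)/def2-SVP in the gas phase, energies are told in electronic energy and a barrier is measured from the separated molecules, save where something else is named. The climb to the saddle point comes out as a 15.7 kcal/mol barrier above the separated molecules, in electronic energy at ωB97M-V/def2-TZVP//B3LYP-D3(BJ)/def2-SVP in the gas phase. The blind forecast of 15.0 kcal/mol for the barrier in electronic energy above the separated molecules at ωB97M-V/def2-TZVP//B3LYP-D3(BJ)/def2-SVP in the gas phase proved 0.7 kcal/mol too low, which counts as a hit.

That figure is one of several that describe the same saddle point. Adding the zero-point term leads to a 16.6 kcal/mol barrier above the separated molecules, in electronic energy with zero-point energy at ωB97M-V/def2-TZVP//B3LYP-D3(BJ)/def2-SVP in the gas phase. Enthalpy comes next, with a 16.0 kcal/mol barrier above the separated molecules, in enthalpy at ωB97M-V/def2-TZVP//B3LYP-D3(BJ)/def2-SVP in the gas phase.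

The free energy of activation is the difference in Gibbs free energy between the saddle point and the starting molecules, at a stated temperature and standard state.

The harmonic treatment yields a 30.1 kcal/mol barrier above the separated molecules, in free energy (harmonic, 1 atm) at ωB97M-V/def2-TZVP//B3LYP-D3(BJ)/def2-SVP in the gas phase. On the geometry's own footing, at B3LYP-D3(BJ)/def2-SVP in the gas phase, free energy (harmonic, 1 atm) in place of electronic energy raises the barrier, counted from the separated molecules, by 14.4 kcal/mol. Grimme's handling of the low modes leaves a 30.0 kcal/mol barrier above the separated molecules, in free energy (low modes after Grimme, 1 atm) at ωB97M-V/def2-TZVP//B3LYP-D3(BJ)/def2-SVP in the gas phase. A change of standard state brings the harmonic case to a 28.2 kcal/mol barrier above the separated molecules, in free energy (harmonic, 1 M) at ωB97M-V/def2-TZVP//B3LYP-D3(BJ)/def2-SVP in the gas phase. The same change brings the low-mode case to a 28.1 kcal/mol barrier above the separated molecules, in free energy (low modes after Grimme, 1 M) at ωB97M-V/def2-TZVP//B3LYP-D3(BJ)/def2-SVP in the gas phase.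

The next question is what the choice of functional and basis does when the structures stay untouched. The barrier in electronic energy above the separated molecules in the gas phase, always with the saddle point and the minima on both sides as optimised at B3LYP-D3(BJ)/def2-SVP, comes to 11.7 kcal/mol at B3LYP-D3(BJ)/def2-SVP, 16.9 kcal/mol at M06-2X/6-311+G(d,p), 12.3 kcal/mol at PBE0-D3(BJ)/def2-SVP, 16.5 kcal/mol at ωB97X-D/6-311+G(d,p) and 15.7 kcal/mol at ωB97M-V/def2-TZVP. From B3LYP-D3(BJ)/def2-SVP to M06-2X/6-311+G(d,p)//B3LYP-D3(BJ)/def2-SVP the barrier, counted from the separated molecules, rises by 5.2 kcal/mol; both barriers are in electronic energy in the gas phase. In the same comparison, from B3LYP-D3(BJ)/def2-SVP to ωB97X-D/6-311+G(d,p)//B3LYP-D3(BJ)/def2-SVP the barrier, counted from the separated molecules, rises by 4.8 kcal/mol; both barriers are in electronic energy in the gas phase. Finally, from B3LYP-D3(BJ)/def2-SVP to PBE0-D3(BJ)/def2-SVP//B3LYP-D3(BJ)/def2-SVP the barrier, counted from the separated molecules, moves by 0.6 kcal/mol: the two values count as about the same; both barriers are in electronic energy in the gas phase.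

Where the step leads is the last question. The step ends on a -83.9 kcal/mol reaction energy between the separate, relaxed molecules of the two sides, in electronic energy at ωB97M-V/def2-TZVP//B3LYP-D3(BJ)/def2-SVP in the gas phase. The blind forecast of -68.0 kcal/mol for the reaction energy in electronic energy between the separate, relaxed molecules of the two sides at ωB97M-V/def2-TZVP//B3LYP-D3(BJ)/def2-SVP in the gas phase proved 15.9 kcal/mol too high. The path shows a -77.4 kcal/mol reaction energy between the minima at the two ends of the path, in electronic energy at ωB97M-V/def2-TZVP//B3LYP-D3(BJ)/def2-SVP in the gas phase. Its two minima also have a -72.3 kcal/mol reaction energy between the minima at the two ends of the path, in electronic energy at B3LYP-D3(BJ)/def2-SVP in the gas phase.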